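The reacting atoms of the keto aldehyde `[CH3:2][C:9](=O)[CH2:6]C=O` sit around its ketone group: C9 is the ketone carbon, bearing the carbonyl oxygen and the methyl carbon C2, and C6 is the methylene carbon between C9 and the formyl group, bearing H6 and one further hydrogen. The reaction as drawn is `O=C[CH2:6][C:9](=O)[CH3:2]>>[CH4:2].O=C[CH:6]=[C:9]=O`. Sorted by what happens to the bonds, this step stands with steps that start from one molecule, from two public data sets, recomputed alike, in which likewise a carbon-hydrogen bond forms, a carbon-carbon bond breaks, a carbon-hydrogen bond breaks and a carbon-carbon single bond becomes a double bond. The class takes in which changing bonds share an atom and leaves out all else in a structure; in size the members go up to 10 non-hydrogen atoms. The reactant is an open chain of four carbons with two carbonyl groups, and four bonds change in this one step. C6-H6 breaks and C2-H6 forms: H6 passes from the methylene carbon to the methyl carbon. C2-C9 breaks, which separates the methyl carbon from the ketone carbon. C9-C6 rises to a double bond. At the transition state, C2, H6, C6 and C9 form a ring of four atoms. The methyl carbon departs as methane, `C`, with H6 as its fourth hydrogen. The other product, `O=[C:9]=[CH:6]C=O`, is a ketene that carries the three remaining carbons and both oxygens: C9 now bears two double bonds, one to C6 and one to its oxygen, and C6 bears one hydrogen and the formyl group. Barriers from the minimum at the reactant end of the path, in electronic energy, in the gas phase, on geometries optimised at B3LYP-D3(BJ)/def2-SVP. 81.7 kcal/mol at B3LYP-D3(BJ)/def2-SVP, 85.1 kcal/mol at ωB97M-V/def2-TZVP: this step's barrier moves by +3.4 kcal/mol between the two. Of its class 309 steps are computed alike: for them that move has a median of +2.7 kcal/mol, and eight of ten lie between +0.1 kcal/mol and +5.4 kcal/mol: this step lies inside that span. For a next step of this class computed alike, add the class's median to its barrier at B3LYP-D3(BJ)/def2-SVP and allow 2.7 kcal/mol either way for the barrier at ωB97M-V/def2-TZVP: the sum lay that near in eight of ten or more of the steps counted. Taken as it is, this step's barrier at B3LYP-D3(BJ)/def2-SVP misses the one at ωB97M-V/def2-TZVP by 3.4 kcal/mol; once the median is added the distance is 0.7 kcal/mol (the sum: 84.4 kcal/mol): within the allowance. This step is one of the 309 steps counted.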